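Notes to self on a blind forecast and what came of it. The forecaster could see the two drawn structures, the list of bonds that change, and the level and medium that were asked for. No geometry, no energy and no bond order was on view. The whole reaction is `CC(=O)[C:1]#[N+:7][O-:9].CC(C)O[CH:5]=[CH2:2]>>CC(=O)[C:1]1=[N:7][O:9][CH2:2][C@@H:5]1OC(C)C`. To fix the names: partner A is `CC(=O)[C:1]#[N+:7][O-:9]`, which bears C1, N7 and O9, and partner B is `[CH2:2]=[CH:5]OC(C)C`, which bears C2 and C5. Read off the drawing, C1 carries the acetyl group and C5 carries the isopropoxy group, while C2 is the methylene end of the alkene. C1-C5 forms and O9-C2 forms, and the product holds a ring of five atoms.

Now the reasoning behind the guesses. The forecaster reasoned that the acetyl group would make C1 the electrophilic end of its molecule. It reasoned that the isopropoxy group would push electron density onto C2. The forecaster judged that the best pairing would join C1 to C2. This path was thought to give up part of that stabilisation, and the barrier was expected to suffer for it. The forecaster thought that additions of this kind should still be easy when counted from the complex. With no dominant interaction on either new bond, both were expected to be stretched to nearly the same extent at the saddle point. The forecaster assumed that C1-C5 would be the shorter of the two, since it thought the carbon end the more reactive and expected the alkoxy group to steady positive character at C5. From the barrier it had in mind and a ring closure that should release much energy, the forecaster concluded that the transition state would be central.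

On to the computed saddle point, geometry before energy. The reacting atoms form a ring of five atoms there, and the path runs in one stage. The optimised structure has a C1-C5 distance of 2.15 Å at the transition state. The forecast of 2.25 Å for C1-C5 was 0.10 Å too long, which counts as a hit. The other new contact comes with an O9-C2 distance of 2.30 Å. For this oxygen end, the forecast of 2.30 Å for O9-C2 was exactly right, which counts as a hit.

For the energy I need the convention once: the level is PBE0-D3(BJ)/def2-TZVP//B3LYP-D3(BJ)/def2-SVP in the gas phase and the energies are given in electronic energy with zero-point energy, unless something else is named; a barrier is counted from the complex of the two partners. The climb comes out as a barrier in electronic energy with zero-point energy above the complex of the two partners at PBE0-D3(BJ)/def2-TZVP//B3LYP-D3(BJ)/def2-SVP in the gas phase that comes to 19.1 kcal/mol. On that height, the blind forecast of 14.0 kcal/mol for the barrier in electronic energy with zero-point energy above the complex of the two partners at PBE0-D3(BJ)/def2-TZVP//B3LYP-D3(BJ)/def2-SVP in the gas phase was 5.1 kcal/mol too low.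

What remains is where the saddle point sits on the path. One more convention for that: the bond orders are of Wiberg's kind, in the IAO basis and the charges are IAO charges, at B3LYP-D3(BJ)/def2-SVP. In the calculation, C1-C5 has made 35% of its change in bond order at the transition state, and O9-C2 has made 26% of its change in bond order. As a single figure, the two forming bonds have made 31% of their change in bond order on average. Regarding the position, the blind forecast that the transition state would be central does not hold: the saddle point is early.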